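Bonds to keep straight in `CC[C@:1]1(CC#N)[CH2:9][C:7](=O)[O:8]1>>CC[C:1](CC#N)=[O:8].O=[C:7]=[CH2:9]`: C9-C1 and O8-C7 break, while C9-C7 and C1-O8 each rise to a double bond. As drawn, from left to right, this step is a [2+2] cycloreversion of a beta-lactone to a ketene and a carbonyl compound. No atom pair is newly joined here: every pair bonded on the right is already bonded on the left. The reactant, `CC[C@:1]1(CC#N)[CH2:9][C:7](=O)[O:8]1`, holds a four-membered ring made of C1, C9, C7 and O8. C7 is the carbonyl carbon of the lactone. It bears the unlabelled exocyclic oxygen and is tied to the ring oxygen O8 and to the ring methylene C9. C9 carries two hydrogens and has no other substituent. C1 carries no hydrogen: its four neighbours are O8, C9, the ethyl group and the cyanomethyl group, and it is the one stereocentre drawn in the molecule. The cyano group stands one methylene away from C1, and the bonds of both side chains stay as drawn. All three species are neutral, with no formal charge on any atom. C9-C1 and O8-C7 have no atom in common. Cutting both leaves two fragments, one with C1 and O8, the other with C7 and C9. New in the ketone `CC[C:1](=[O:8])CC#N` is the carbonyl group C1-O8, and C1 now bears the ethyl group, the cyanomethyl group and that doubly bonded oxygen, with no stereocentre left. New in the ketene `[CH2:9]=[C:7]=O` is the double bond C9-C7, which gives a terminal methylene on C7, and C7 now bears two double bonds.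

Gas phase, electronic energies, barriers from the reactant at its lowest located minimum; the geometries come from B3LYP-D3(BJ)/def2-SVP. Between B3LYP-D3(BJ)/def2-SVP and B3LYP-D3(BJ)/def2-TZVP this step's barrier moves by -2.8 kcal/mol: from 54.2 kcal/mol to 51.4 kcal/mol. The 161 steps of its class computed alike show -2.7 kcal/mol in the median for that change, eight of ten between -3.6 kcal/mol and -2.3 kcal/mol: this step lies inside that span. In eight of ten or more of these steps the class's median, added to the barrier at B3LYP-D3(BJ)/def2-SVP, gave the barrier at B3LYP-D3(BJ)/def2-TZVP to within 0.9 kcal/mol: on a next step of the class computed alike allow for that much. For this step too the sum came within the allowance: 51.5 kcal/mol, 0.1 kcal/mol from its barrier at B3LYP-D3(BJ)/def2-TZVP.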